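The question is how high the barrier of the step `C[N+:4](=[CH2:8])[CH2-:2].C[C:3]#[C:1]c1ncco1>>C[N:4]1[CH2:8][C:3](C)=[C:1](c2ncco2)[CH2:2]1` is, how long its two forming bonds are at the transition state, and what that transition state looks like. The forecaster saw the drawn structures and the bonds that change, and none of the calculation's numbers. It had only the atoms and their connections to reason from. The step drawn here, read from left to right, is a 1,3-dipolar cycloaddition of an azomethine ylide to an alkyne. Partner A is `[CH2:8]=[N+:4]([CH2-:2])C`, which bears C2, N4 and C8, and partner B is `C[C:3]#[C:1]c1ncco1`, which bears C1 and C3.

Partner A has a methyl group on N4, and its two end atoms, C2 and C8, are methylene carbons. Partner B has a triple bond between C1 and C3; C1 carries the oxazole ring and C3 carries a methyl group. Two bonds form, C8-C3 and C2-C1, and a ring of five atoms closes through N4. In the product C8-N4 is a single bond and C3-C1 is a double bond.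

The forecaster judged partner A to be an electron-rich dipole because it carried only a methyl group on nitrogen. It reasoned that the oxazole ring on C1 could take up some negative charge by conjugation. The forecaster concluded that C8-C3 should run slightly ahead because bonding at C3 would place the developing negative charge next to the oxazole ring. The forecaster reasoned that the two bonds should differ only slightly because the ylide ends were alike and the alkyne was only weakly polarised. Both forming bonds should be long at the transition state, with C8-C3 the shorter of the two. The forecaster expected a strongly exothermic step, and it reasoned that such a step should have a transition state close to the separated reactants. The forecaster thought the methyl group on C3 would slow the approach and put the barrier somewhat above that of a terminal activated alkyne.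

Now the calculation. The path has a single stage, and its saddle point has a single imaginary frequency of 235i cm-1. Turning to the motion at that point, C8-C3 makes up 73% of the stretching of the two forming bonds in the imaginary mode, and C2-C1 makes up 27% of the stretching of the two forming bonds in the imaginary mode.

The geometry comes next. The optimised structure has a C8-C3 distance of 2.40 Å at the transition state. The forecast of 2.20 Å for C8-C3 turned out 0.20 Å too short. The second new bond stands at a C2-C1 distance of 2.64 Å. The forecast of 2.35 Å for C2-C1 turned out 0.29 Å too short. For scale, the finished ring has a C8-C3 distance of 1.51 Å at the product end of the path and a C2-C1 distance of 1.51 Å.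

The electronic structure of the saddle point is the following question. By bond order is meant the Wiberg bond order in the IAO basis, by charge the IAO charge, at B3LYP-D3(BJ)/def2-SVP. The two new bonds appear as C8-C3 with a bond order of 0.23 at the transition state and C2-C1 with a bond order of 0.14. The bonds of the two starting molecules stand as C8-N4 with a bond order of 1.32, N4-C2 with a bond order of 1.40 and C3-C1 with a bond order of 2.50. C8-C3 has covered 21% of the way to its product bond order, and C2-C1 has covered 13% of the way to its product bond order. On average the two forming bonds stand at 17% of their change in bond order. The blind forecast that the transition state would be early holds: this is an early transition state.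

The frontier orbitals of the two molecules can be set side by side. The calculation places the HOMO of partner A at -4.2 eV at B3LYP-D3(BJ)/def2-SVP and the LUMO of partner A at 0.0 eV at B3LYP-D3(BJ)/def2-SVP. For the alkyne it places the HOMO of partner B at -6.4 eV at B3LYP-D3(BJ)/def2-SVP and the LUMO of partner B at -1.0 eV at B3LYP-D3(BJ)/def2-SVP. Across the pair, the gap from the HOMO of partner B to the LUMO of partner A at B3LYP-D3(BJ)/def2-SVP, 6.4 eV, is larger than the gap from the HOMO of partner A to the LUMO of partner B at B3LYP-D3(BJ)/def2-SVP, 3.2 eV.

That leaves the energies. The level is ωB97M-V/def2-TZVP//B3LYP-D3(BJ)/def2-SVP in the gas phase, the energies are given in electronic energy and a barrier is counted from the complex of the two partners, unless something else is named. The step as a whole carries a -84.8 kcal/mol reaction energy between the minima at the two ends of the path, in electronic energy at ωB97M-V/def2-TZVP//B3LYP-D3(BJ)/def2-SVP in the gas phase. The climb to the saddle point is a barrier that comes to 4.4 kcal/mol above the complex of the two partners, in electronic energy at ωB97M-V/def2-TZVP//B3LYP-D3(BJ)/def2-SVP in the gas phase. The blind forecast of 11.0 kcal/mol for the barrier in electronic energy above the complex of the two partners at ωB97M-V/def2-TZVP//B3LYP-D3(BJ)/def2-SVP in the gas phase turned out 6.6 kcal/mol too high.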